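Two bonds have to be made in `C[C:2](C)=[S+:1][O-:6].FC(F)(F)[C:3]#[C:5]C(F)(F)F>>C[C:2]1(C)[S:1][O:6][C:5](C(F)(F)F)=[C:3]1C(F)(F)F`: C2-C3 and O6-C5. Nothing on the left is torn apart outright; what we have besides the two new bonds are bonds that give up order. C2-S1 drops to a single bond, and C3-C5, the triple bond of the alkyne, drops to a double bond. S1-O6 is drawn as a single bond on both sides of the arrow.

Let us take the left side atom by atom. C2 carries two methyl groups and is double-bonded to S1. S1 bears a formal positive charge, and O6, bonded to S1 alone, bears a formal negative charge. In the other partner, C3 and C5 are the two alkyne carbons, and each carries one trifluoromethyl group. On the right those formal charges are gone. The drawing shows a ring of five atoms, running C2, S1, O6, C5, C3 and back to C2. C2 keeps its two methyl groups, and the ring's double bond joins C3 and C5, each with its trifluoromethyl group. Note the pairing on the board: the carbon end of the left molecule is joined to C3, the oxygen end to C5.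

The step drawn here, read from left to right, is a 1,3-dipolar cycloaddition of a sulfine (a thiocarbonyl oxide) to an alkyne.

Three things are open for us here. Where along the path does the top of the climb lie? How high is that top above the complex of the two partners? And do the two new bonds, C2-C3 and O6-C5, change together or one after the other?

For the energies, the level is B3LYP-D3(BJ)/def2-SVP in the gas phase and the energies are given in electronic energy, unless something else is named; a barrier is counted from the complex of the two partners. For the bonds, by bond order is meant the Wiberg bond order in the IAO basis, by charge the IAO charge.

What we watch along the path are two pairs of atoms unbonded on the left of the arrow, C2 with C3 and O6 with C5. 3% into the stretch of the path in which the bonds change, the electronic energy at B3LYP-D3(BJ)/def2-SVP in the gas phase stands at 8.2 kcal/mol above the complex of the two partners; C2-C3 is 2.85 Å long (bond order 0.04), O6-C5 is 2.41 Å long (0.09).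

Now we look for the top of the climb. The transition state comes at 41% of the stretch of the path in which the bonds change. Judged by how far the bond changes have come, the transition state is early. The climb comes out as a barrier of 14.9 kcal/mol in electronic energy above the complex of the two partners at B3LYP-D3(BJ)/def2-SVP in the gas phase. Beside it we write a barrier of 21.0 kcal/mol in electronic energy above the complex of the two partners at ωB97M-V/def2-TZVP//B3LYP-D3(BJ)/def2-SVP in the gas phase.

Then the two new bonds. Each has a mark of its own on the path. C2-C3 reaches half of its change at 57% of the stretch of the path in which the bonds change, and O6-C5 reaches half of its change at 52% of that stretch. Along the path the bonds change in one stage.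

Now we move on towards the right-hand side of the arrow and look at the same two pairs of atoms once more. 99% into the stretch of the path in which the bonds change, the electronic energy at B3LYP-D3(BJ)/def2-SVP in the gas phase stands at 32.9 kcal/mol below the complex of the two partners; C2-C3 is 1.66 Å long (bond order 0.92), O6-C5 is 1.37 Å long (1.06). At 99% of that stretch the path is not yet at its end: the energy there lies 22.7 kcal/mol above the minimum at the product end of the path. The step has a reaction energy of -55.6 kcal/mol in electronic energy between the minima at the two ends of the path at B3LYP-D3(BJ)/def2-SVP in the gas phase. Oxidised sulfur needs a larger basis than def2-SVP. On the same geometries the more reliable ωB97M-V/def2-TZVP gives this step a reaction energy of -48.2 kcal/mol.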